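Question: which bonds change between the labelled atoms in `O=[C:4]=[CH:2]C(F)(F)F.C[C:3]1=[CH:7]C1>>C[C@:3]12C[C@H:7]1[C@@H:2](C(F)(F)F)[C:4]2=O`, and how high is the barrier of this step?

Answer: in `O=[C:4]=[CH:2]C(F)(F)F` the trifluoromethyl group and one hydrogen sit on C2, and C2 is doubly bonded to C4, which also carries the oxygen by a double bond. In `C[C:3]1=[CH:7]C1` a methyl group sits on C3 and one hydrogen sits on C7. C3 and C7 are doubly bonded to each other, and each is also bonded to the same methylene carbon, which closes a three-membered ring.

The step drawn here, read from left to right, is a [2+2] cycloaddition of a ketene with an alkene to a cyclobutanone.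

The ketene offers its C2-C4 double bond, and the alkene offers its C3-C7 double bond. The carbon-oxygen double bond on C4 is drawn alike on both sides of the reaction and is not among the bonds that change. Each reacting carbon of the ketene is joined to one reacting carbon of the alkene: C2 to C7, and C4 to C3. Two bonds form, C2-C7 and C4-C3. C2-C4 drops to a single bond, and C3-C7 drops to a single bond. No bond breaks as drawn.

The product `C[C@:3]12C[C@H:7]1[C@@H:2](C(F)(F)F)[C:4]2=O` has a new four-membered ring of C2, C7, C3 and C4, and this ring shares C3-C7 with the three-membered ring of the alkene. In it C4 is the ring carbon that bears the oxygen, C2 bears the trifluoromethyl group and one hydrogen, C3 bears the methyl group, and C7 bears one hydrogen. The product is drawn with a defined configuration at C2, C3 and C7.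

Counted from the separated molecules; in this class two molecules meet at the saddle point; all at B3LYP-D3(BJ)/def2-SVP, geometries and harmonic frequencies too, as ideal gases at 298.15 K and 1 atm each.

A Gibbs free energy of activation adds to the electronic barrier the changes in zero-point energy, thermal enthalpy and, times minus the temperature, entropy.

14.9 kcal/mol in electronic energy, 29.5 kcal/mol in free energy: a correction of +14.6 kcal/mol.

By itself the entropy term is +14.1 kcal/mol: two molecules that moved freely are one unit at the saddle point, and that motion is now vibration.

In the 86 reactions counted for this class the median correction is +14.1 kcal/mol, four in five from +12.9 kcal/mol to +14.9 kcal/mol; here it lies inside that range.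

What to try on a further reaction of the class: add 14.1 kcal/mol, allow a margin of 1.2 kcal/mol; at least four cases in five stayed inside that.

Here: 14.9 kcal/mol plus 14.1 kcal/mol makes 29.0 kcal/mol, against 29.5 kcal/mol computed: 0.5 kcal/mol apart, inside the margin.

How often such an estimate holds was counted on some computed cases of the class; for further cases it may hold less often.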